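Let us put the step on the board: `C[C:6]#[N+:3][O-:8].CC(=O)[C:1]#[CH:7]>>CC(=O)[c:1]1[c:6](C)[n:3][o:8][cH:7]1`. On the left, C6 carries a methyl group and N3 sits next to it, with O8 on N3. On the alkyne, C1 carries the acetyl group, and C7 at the other end bears only a hydrogen.

The step drawn here, read from left to right, is a 1,3-dipolar cycloaddition of a nitrile oxide to an alkyne.

The new bonds are C6-C1 and O8-C7, and the product holds C6, N3, O8, C7 and C1 in one ring. We locate the saddle point and the minima on both sides at B3LYP-D3(BJ)/def2-SVP. Every other level is a single point on those geometries. How high is the barrier at each level, and how far does each value lie from that of the geometry's own level?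

Unless the sentence names something else, read every energy as electronic energy at B3LYP-D3(BJ)/def2-SVP in the gas phase and every barrier as measured from the separated molecules. On that footing the calculation gives a 6.5 kcal/mol barrier at B3LYP-D3(BJ)/def2-SVP in the gas phase, in electronic energy, above the separated molecules.

We begin by changing the basis set alone, which yields a 9.1 kcal/mol barrier at B3LYP-D3(BJ)/def2-TZVP//B3LYP-D3(BJ)/def2-SVP in the gas phase, in electronic energy, above the separated molecules. Our second functional gives a 6.3 kcal/mol barrier at PBE0-D3(BJ)/def2-SVP//B3LYP-D3(BJ)/def2-SVP in the gas phase, in electronic energy, above the separated molecules. The third comes out at a 13.1 kcal/mol barrier at M06-2X/def2-TZVP//B3LYP-D3(BJ)/def2-SVP in the gas phase, in electronic energy, above the separated molecules. The fourth functional goes on the board with two basis sets, and the first of these yields a 12.9 kcal/mol barrier at ωB97X-D/def2-TZVP//B3LYP-D3(BJ)/def2-SVP in the gas phase, in electronic energy, above the separated molecules. The second yields an 11.5 kcal/mol barrier at ωB97X-D/6-311+G(d,p)//B3LYP-D3(BJ)/def2-SVP in the gas phase, in electronic energy, above the separated molecules.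

Now the far end of the path, the product against the separated reactants. The geometry's own level gives a -86.0 kcal/mol reaction energy at B3LYP-D3(BJ)/def2-SVP in the gas phase, in electronic energy, between the separate, relaxed molecules of the two sides. With the basis set changed we have a -80.1 kcal/mol reaction energy at B3LYP-D3(BJ)/def2-TZVP//B3LYP-D3(BJ)/def2-SVP in the gas phase, in electronic energy, between the separate, relaxed molecules of the two sides. The second functional gives a -93.7 kcal/mol reaction energy at PBE0-D3(BJ)/def2-SVP//B3LYP-D3(BJ)/def2-SVP in the gas phase, in electronic energy, between the separate, relaxed molecules of the two sides. The third gives a -84.3 kcal/mol reaction energy at M06-2X/def2-TZVP//B3LYP-D3(BJ)/def2-SVP in the gas phase, in electronic energy, between the separate, relaxed molecules of the two sides. The fourth, on its two basis sets in turn, gives a -85.8 kcal/mol reaction energy at ωB97X-D/def2-TZVP//B3LYP-D3(BJ)/def2-SVP in the gas phase, in electronic energy, between the separate, relaxed molecules of the two sides, and then a -86.0 kcal/mol reaction energy at ωB97X-D/6-311+G(d,p)//B3LYP-D3(BJ)/def2-SVP in the gas phase, in electronic energy, between the separate, relaxed molecules of the two sides.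

Back to the barriers, in the same order, each set against the geometry's own level. We start with the basis set: from B3LYP-D3(BJ)/def2-SVP to B3LYP-D3(BJ)/def2-TZVP//B3LYP-D3(BJ)/def2-SVP the barrier, counted from the separated molecules, rises by 2.6 kcal/mol; both barriers are in electronic energy in the gas phase. For the second functional, from B3LYP-D3(BJ)/def2-SVP to PBE0-D3(BJ)/def2-SVP//B3LYP-D3(BJ)/def2-SVP the barrier, counted from the separated molecules, moves by 0.2 kcal/mol: the two values count as about the same; both barriers are in electronic energy in the gas phase. For the third, from B3LYP-D3(BJ)/def2-SVP to M06-2X/def2-TZVP//B3LYP-D3(BJ)/def2-SVP the barrier, counted from the separated molecules, rises by 6.6 kcal/mol; both barriers are in electronic energy in the gas phase. The fourth functional takes two lines on the board, and on the first of them, from B3LYP-D3(BJ)/def2-SVP to ωB97X-D/def2-TZVP//B3LYP-D3(BJ)/def2-SVP the barrier, counted from the separated molecules, rises by 6.4 kcal/mol; both barriers are in electronic energy in the gas phase. On the second, from B3LYP-D3(BJ)/def2-SVP to ωB97X-D/6-311+G(d,p)//B3LYP-D3(BJ)/def2-SVP the barrier, counted from the separated molecules, rises by 5.0 kcal/mol; both barriers are in electronic energy in the gas phase.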